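A: The forecaster saw the drawn structures, the list of bonds that change, the level and the medium. It saw no number from any calculation. The reactant is `C[N:8]([O:3][CH2:6]O)[CH3:4]`, and the whole step reads `C[N:8]([O:3][CH2:6]O)[CH3:4]>>O[CH:6]=[O:3].C[N:8]=[CH2:4].[H][H]`.

B: What do the drawings alone say?

A: One molecule gives three: `[O:3]=[CH:6]O`, `[CH2:4]=[N:8]C` and `[H][H]`. H6-H4 forms. C4-H4 breaks, N8-O3 breaks and C6-H6 breaks. C4-N8 rises to a double bond, and C6-O3 rises to a double bond. The reacting atoms H4, C4, N8, O3, C6 and H6 form a ring of six atoms at the transition state.

B: How did the forecaster get from there to a barrier?

A: The forecaster reasoned that the nitrogen-oxygen bond is the weakest link of the reactant. It thought that the new carbonyl group would pay for that cleavage. The forecaster argued that both hydrogens come off carbon, and it reasoned that such bonds are hard to polarise. It therefore expected a high barrier for so many bonds reorganising in one event. It also expected the barrier to stay below that of a purely hydrocarbon loss of dihydrogen.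

B: And the geometry?

A: The forecaster pictured the two hydrogens close to each other yet still substantially held by their carbons. C6-H6 should be clearly stretched, in its view. H6-H4 should be clearly longer than in dihydrogen itself. The forecaster judged bond breaking and bond forming to be about equally advanced, and it concluded that the transition state would be central.

B: Now the saddle point itself. Where do the four distances stand?

A: The calculation gives H6-H4 at 1.02 Å and C4-H4 at 1.28 Å and N8-O3 at 2.17 Å and C6-H6 at 1.30 Å at the transition state.

B: Distances are one view. What about bond orders, and of what kind are they?

A: A word on definitions: the bond orders are of Wiberg's kind, in the IAO basis and the charges are IAO charges, at B3LYP-D3(BJ)/def2-SVP on the data set's geometries. In the ring the calculation finds an N8-O3 bond order of 0.34 at the transition state and an H6-H4 bond order of 0.29. The two bonds from carbon to hydrogen show a C4-H4 bond order of 0.55 and a C6-H6 bond order of 0.52. The two bonds that turn double show a C4-N8 bond order of 1.42 and a C6-O3 bond order of 1.44.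

B: How far has each bond come?

A: On the heavy-atom bond and the new bond: N8-O3 has made 64% of its change in bond order, and H6-H4 has made 29% of its change in bond order. On the two bonds to carbon: C4-H4 has made 42% of its change in bond order, and C6-H6 has made 44% of its change in bond order. By this measure the breaking bonds are ahead of the forming H6-H4 bond, whereas the forecaster had expected breaking and forming to be about equally advanced. For the set as a whole, the four forming and breaking bonds have made 45% of their change in bond order on average, and the calculation gives a synchronicity of 0.86 at the transition state.

B: Does one bond stand out?

A: N8-O3 is further along than H6-H4 at the transition state. N8-O3 is further along than C4-H4 at the transition state, and N8-O3 is further along than C6-H6 at the transition state.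

B: Is there charge built up on the hydrogens?

A: The calculation puts a charge of 0.14 e on H4 at the transition state and a charge of 0.07 e on H6. On the oxygen of the breaking bond it finds a charge of -0.44 e on O3.

B: Then the energies. What convention applies?

A: For the energies, what follows is electronic energy at B3LYP-D3/TZVP in the gas phase wherever nothing else is named, with each barrier counted from the reactant as the data set optimised it on its own. The energies are the RGD1 data set's own, at B3LYP-D3/TZVP; the set assigned the saddle point to this reaction with a trained classifier and reports no path followed from it at a DFT level; bond orders and charges are ours, at B3LYP-D3(BJ)/def2-SVP on the data set's geometries. The calculation gives a 49.3 kcal/mol barrier in electronic energy at B3LYP-D3/TZVP in the gas phase (above the reactant as the data set optimised it on its own).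

B: And the two sides against each other?

A: The calculation gives a reaction energy of -2.5 kcal/mol in electronic energy at B3LYP-D3/TZVP in the gas phase (between the molecules of the two sides, each as the data set optimised it on its own). For the back reaction it gives a reverse barrier of 51.8 kcal/mol in electronic energy at B3LYP-D3/TZVP in the gas phase (above the separate products, each as the data set optimised it on its own).

B: Go through the guesses one at a time. The height?

A: On the barrier, the blind forecast of 46.0 kcal/mol for the barrier in electronic energy at B3LYP-D3/TZVP in the gas phase (above the reactant as the data set optimised it on its own) came out 3.3 kcal/mol too low.

B: The new bond between the hydrogens?

A: There, the blind forecast of 1.02 Å for H6-H4 at the transition state came out exactly right, which counts as a hit.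

B: The stretched bond at C6?

A: There, the forecast of 1.45 Å for C6-H6 came out 0.15 Å too long, which counts as a hit.

B: And the position of the saddle point?

A: On that, the blind forecast that the transition state would be central holds: this is a central transition state.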